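Student: What happens along the path when the epoxide carbon moves from the hydrazone carbon over to the nitrogen?

Start with what is drawn. The reactant is `CC1O[CH:3]1/[C:4](C)=[N:7]\N`. C3 is a ring carbon of a three-membered ring that holds an oxygen atom, and the other ring carbon bears a methyl group. C3 is joined to C4, which carries a methyl group of its own and is double-bonded to N7. N7 in turn carries an amino group. In the product, `CC1O[CH:3]1/[N+:7](N)=[C-:4]\C`, C3 sits on N7, which now has a formal positive charge, and C4 is left with its methyl group and a formal negative charge. Two bonds are involved: C3-N7 forms and C3-C4 breaks. The oxygen ring is drawn the same on both sides.

What would one expect from the structures alone? The forecaster reasoned that the charge-separated product should lie high above the neutral reactant, so that the transition state should look like the product and come late. The forecaster pictured a bridged arrangement of three centres in which C3 would be partly bonded to C4 and N7 at once. From that it expected the two bonds to change together, and it expected the path to run in one stage with no resting place on the way. As for the height, the forecaster argued that the loss of a carbon-carbon bond and the high-lying product should make the climb costly, and it guessed a value for the barrier.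

Now walk the path from the reactant end. Two conventions are needed for that. On the energies, barriers are counted from the minimum at the reactant end of the path; unless something else is named they are given in electronic energy, in the gas phase, at B3LYP-D3(BJ)/def2-SVP. On the bonds, the bond orders are of Wiberg's kind, in the IAO basis.

Look at C3 on the way up and ask how it stands between its two neighbours: at 26% of the stretch of the path in which the bonds change the electronic energy at B3LYP-D3(BJ)/def2-SVP in the gas phase is 86.7 kcal/mol above the minimum at the reactant end of the path, with C3-N7 at 2.01 Å (bond order 0.21), C3-C4 at 1.77 Å (0.71).

Next, where is the top? In the calculation, the transition state comes at 55% of the stretch of the path in which the bonds change. The summit amounts to a 99.3 kcal/mol barrier in electronic energy above the minimum at the reactant end of the path at B3LYP-D3(BJ)/def2-SVP in the gas phase. A single-point energy on the same geometries yields a 94.1 kcal/mol barrier in electronic energy above the minimum at the reactant end of the path at ωB97M-V/def2-TZVP//B3LYP-D3(BJ)/def2-SVP in the gas phase.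

Beyond the top, look again at the same two distances around C3, now on the product side: at 73% of the stretch of the path in which the bonds change the electronic energy at B3LYP-D3(BJ)/def2-SVP in the gas phase is 95.5 kcal/mol above the minimum at the reactant end of the path, with C3-N7 at 1.71 Å (bond order 0.69), C3-C4 at 2.09 Å (0.21).

With the path walked, the four questions can be closed. As to the height, the blind forecast of 55.0 kcal/mol for the barrier in electronic energy above the minimum at the reactant end of the path at B3LYP-D3(BJ)/def2-SVP in the gas phase was 44.3 kcal/mol too low. On the place of the summit, the blind forecast that the transition state would be late holds: judged by how far the bond changes have come, the transition state is late. The forecast that the path would run in one stage holds: the path has a single stage. That leaves the sequence of the two bonds, for which the computed midpoints are these: C3-C4 reaches half of its change at 41% of the stretch of the path in which the bonds change, and C3-N7 reaches half of its change at 53% of that stretch. The blind forecast that the two bonds would change together along the path is one that the numbers lean against: they put the breaking of C3-C4 ahead, though not by enough on every measure for a firm call.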